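How far along its path does the saddle point of this step lie, and does it stand with the rest of its class: `C[N-:7][N+:2]#[C:3]C(F)(F)F.C[Se][CH:6]=[CH2:5]>>C[Se][C@@H:6]1[C:3](C(F)(F)F)=[N:2][N:7](C)[CH2:5]1`?

Let us start with the bonds. Two have to be made, C3-C6 and N7-C5. Two others change as drawn: C3-N2 goes from a triple bond to a double bond, and C6-C5 drops to a single bond. No bond breaks outright in this step.

The step drawn here, read from left to right, is a 1,3-dipolar cycloaddition of a nitrile imine to an alkene.

Take the nitrile imine `C[N-:7][N+:2]#[C:3]C(F)(F)F` atom by atom. Its chain runs from N7 through N2 to C3. N7 bears a methyl group and the formal negative charge. N2 bears the formal positive charge and carries no substituent; its only neighbours are N7 and C3. C3 has a trifluoromethyl group as its one substituent, which places three fluorine atoms on the carbon next to C3.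

Now look at the alkene `C[Se][CH:6]=[CH2:5]`. Its double bond joins C6 and C5. C6 bears one hydrogen and a selenium atom, and that selenium carries a methyl group. C5 is a methylene end, with two hydrogens and no other substituent.

Next, pair the ends. C3, the carbon with the trifluoromethyl group, bonds to C6, the carbon with the selenium. N7, the nitrogen with the methyl group, bonds to C5, the methylene end.

That gives the product `C[Se][C@@H:6]1[C:3](C(F)(F)F)=[N:2][N:7](C)[CH2:5]1`. Walk around its ring: N7, N2, C3, C6, C5, and back to N7. C3 now has a double bond to N2 and still bears the trifluoromethyl group. N7 is bonded to N2, to C5 and to its methyl group. C5 is a methylene group between N7 and C6. C6 bears its hydrogen and the selenium with its methyl group, and it is a stereocentre as drawn. N7 and N2 carry no formal charge in the product.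

At the saddle point, the reacting atoms C3, C6, C5, N7 and N2 form a ring of five atoms.

A bond's progress is the share made of its change in Wiberg bond order from end to end of the path; the energies, electronic, in the gas phase, at B3LYP-D3(BJ)/def2-SVP, count from the complex of the two partners. This step's barrier is 8.7 kcal/mol and its reaction energy -64.3 kcal/mol. The saddle point in numbers: C3-C6 2.36 Å (bond order 0.24) and N7-C5 2.37 Å (bond order 0.23). There the two forming bonds have come 23% of their way on the mean; in its class, 273 steps computed alike, the median is 23% and eight of ten lie between 19% and 26%: this step lies inside that span. Up to a reaction energy of -56.0 kcal/mol, their median, these steps make up the more downhill half, with saddle points at a median of 22%; the other half at 25%: in this class the bonds have come less far at the saddle points of the more downhill steps; this step is of the more downhill half. Three classes, computed alike and ordered by their median reaction energies, each with that median and, behind it, the median of how far the bonds have come at its saddle points: this step's own class, 273 steps: -56.0 kcal/mol, 23%; 36 steps of the kind a transfer of two hydrogens from an amine borane to an imine: -19.1 kcal/mol, 38%; 409 steps of the kind a retro-hetero-Diels-Alder loss of carbon dioxide from a 3,6-dihydro-2-pyranone to a diene: -0.4 kcal/mol, 53%. In this step's class the bonds have come within 4 points of the class's median in eight of ten or more of the steps: so much to allow for on a next step of the class; less far the more downhill that next step is.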